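`[c:9]12[c:4](-[n:3]3[c:7](c(C(N/C(N)=N\[H])=O)c[n:2]3)[CH3:1])[cH:5]ccc2[nH]c(=O)c[cH:6]1`

The moving part comes first: N3-C4. Here is the molecule: `[c:9]12[c:4](-[n:3]3[c:7](c(C(N/C(N)=N\[H])=O)c[n:2]3)[CH3:1])[cH:5]ccc2[nH]c(=O)c[cH:6]1`. I see a pyrazole ring on one side of that bond and a fused quinolinone on the other. A carbonyl guanidine chain hangs off the pyrazole, far from the bond. The step is a rotation around the bond between two aromatic rings, through the flat form. Next to the axis, C9 belongs to a fused ring, C5 bears a hydrogen, C7 bears a methyl group and N2 is bare. Going through the plane brings C7 past C5 and N2 past C9. I need numbers. Both energies and geometries were taken from OrbMol v2, which is a neural network potential. Before I read them, I go back to the blind forecast.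

The forecaster looked at the flanks first and saw that the methyl group on C7 and the peri hydrogen H6 beside C9 were the large neighbours, while N2 carried only a lone pair. That crowding, it reasoned, had to push the rings far out of plane at the start, with conjugation from nitrogen to the aryl ring too weak to compete, though a little of it and a weak pull between N2 and H6 kept the twist short of perpendicular. It judged this flat passage the easier one, because the methyl group met only H5 while N2 met H6. The N2 contact seemed mild, as a lone pair facing a hydrogen was no hard clash, so the main cost lay between the methyl group and H5. The wide exterior angles of the five-membered ring, in-plane splaying of the bond and some buckling were expected to relieve that cost, and regained conjugation to repay part of it. The distant carbonyl guanidine group was given almost no role. On these grounds it committed to a fairly low barrier.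

Now the calculation. The potential was fitted to ωB97M-V with def2-TZVPD. How far toward the plane does the path go? At the top of the barrier the angle between the two ring planes comes to 3°; it is about 70° in the starting form and about 65° in the final form. For the twist at the start the guess, 70°, equals what was computed. At the top of the barrier the torsion C7-N3-C4-C9 comes to 177°. Counting starts at the starting form, with gas-phase electronic energy. I read off a barrier of 11.5 kcal/mol. The path was followed from a single initial conformer. For the barrier the guess was 6.0 kcal/mol, 5.5 kcal/mol too low. Do the two ends differ? The end minus the start is 0.0 kcal/mol, too little to call one the lower. What sits at the tight spots? Where C7 passes C5, the nearest approach is H1···H5 at 1.95 Å. Where N2 passes C9, the nearest approach is N2···H6 at 2.06 Å. And the bond itself? N3-C4 moves from 1.43 Å in the starting form to 1.44 Å at the top of the barrier and to 1.42 Å in the final form. Does the angle at C4 open? In the starting form the angle N3-C4-C9 is 119°, at the top of the barrier 123°, in the final form 119°. The passage with C7 facing C9 was not computed.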